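`c1cnc2nc(COc3cc[c:6]([Br:3])cc3)oc2c1.[Cu:2]<-1(<-[NH](CC[NH:1]1C)C)[N:5]1C(CCC1)=[O:4]`

A: Let us begin with the groups next to the metal, Cu2, and read them from the whole step: `c1cnc2nc(COc3cc[c:6]([Br:3])cc3)oc2c1.[Cu:2]<-1(<-[NH](CC[NH:1]1C)C)[N:5]1C(CCC1)=[O:4]>>[Cu:2]<-1(<-[NH:1](C)CC[NH]1C)([Br:3])([c:6]1ccc(cc1)OCc1oc2cccnc2n1)[N:5]1C(CCC1)=[O:4]`

B: The ligands of Cu2 at the start include dimethylethylenediamine and a deprotonated pyrrolidinone.

A: The diamine is a two-carbon bridge between two nitrogens, each carrying a methyl group, and one of those nitrogens also carries H1. Both nitrogens lend electrons to Cu2.

B: The ring amide is a five-membered ring that sits on Cu2 through N5, and the carbon bonded to N5 carries O4.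

A: Geometries and energies come from OrbMol v2, a neural network potential.

B: Now the other partner. Its benzene ring carries Br3 on C6, and the para carbon carries an ether oxygen. A methylene group links that oxygen to an oxazole ring fused to a pyridine ring.

A: Which atoms take part in the change?

B: In the drawing Cu2-C6 and Cu2-Br3 form while C6-Br3 breaks.

A: The ether chain and the fused rings stay as drawn.

B: What happens here is the cleavage of an aryl-halogen bond at a neutral copper complex, an oxidative addition.

A: The drawing leaves several things open. How do the two molecules stand at the start?

B: At the start the two molecules lie together as one complex. The aryl halide is not yet bound to Cu2 at the start, and its approach is part of the climb.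

A: Which spin state applies?

B: The complex was taken as a singlet throughout.

A: How far has the carbon-bromine link stretched along the way?

B: C6-Br3 is 1.90 Å in the starting form, 2.22 Å at the top of the barrier and 3.13 Å in the final form.

A: And what do the new links to the metal look like?

B: At the top of the barrier Cu2-C6 is 2.06 Å, in the final form 1.91 Å. At the top of the barrier Cu2-Br3 is 2.38 Å, in the final form 2.37 Å.

A: What happens to the angles around Cu2?

B: The angle C6-Cu2-Br3 goes from 59° at the top of the barrier to 93° in the final form. At the top of the barrier the angle N5-Cu2-C6 is 100°, in the final form 83°.

A: Does the ring amide stay on the metal through N5?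

B: Cu2-N5 runs from 1.98 Å at the top of the barrier to 1.89 Å in the final form.

A: What about H1 on the diamine and O4 on the ring amide?

B: The distance H1···O4 reads 1.8 Å at the top of the barrier, against 2.0 Å in the starting form and 2.0 Å in the final form.

A: OrbMol v2 imitates ωB97M-V/def2-TZVPD; a small network taught at this level on like steps corrected its electronic energies.

B: Then let us turn to the energies.

A: Barriers are counted from the first minimum, in gas-phase electronic energy.

B: The path from the start to the top crosses a 17.0 kcal/mol barrier.

A: The start is one located arrangement of the partners, in one conformer, which need not be the lowest.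

B: The step ends 9.6 kcal/mol above its start.

A: The final form faces a return barrier of 7.4 kcal/mol. One nitrogen of the chelating ligand is held only loosely by copper once this step has ended.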